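The three-nitrogen chain of `C/[N:8]=[N+:1](\C)[N-:5]C1CC1` runs N8, N1, N5 and bears one substituent on each nitrogen: a methyl group on N8, a methyl group on N1 and a cyclopropyl group on N5. The alkyne `FC(F)(F)[C:6]#[CH:2]` has a trifluoromethyl group on C6 and a hydrogen on C2. The reaction as drawn is `C/[N:8]=[N+:1](\C)[N-:5]C1CC1.FC(F)(F)[C:6]#[CH:2]>>C[N:8]1[N:1](C)[N:5](C2CC2)[C:6](C(F)(F)F)=[CH:2]1`. As drawn, from left to right, this step is a 1,3-dipolar cycloaddition of an azimine to an alkyne. The azimine is drawn with a double bond N8-N1, a formal positive charge on N1 and a formal negative charge on N5, and a single bond links N1 to N5. N8 and N5 are the two ends of the chain, and they differ in their substituents, methyl on one and cyclopropyl on the other. The two alkyne carbons differ as well, one bearing hydrogen and the other trifluoromethyl, so the drawn product fixes which end meets which carbon. Two bonds form: N8-C2 joins the methyl-bearing end of the chain to the hydrogen-bearing carbon, and N5-C6 joins the cyclopropyl-bearing end to the carbon with the trifluoromethyl group. N8-N1 drops to a single bond, and C2-C6 drops to a double bond. N1-N5 is drawn as a single bond on both sides of the arrow. The product `C[N:8]1[N:1](C)[N:5](C2CC2)[C:6](C(F)(F)F)=[CH:2]1` contains a new five-membered ring that holds all three nitrogens and both alkyne carbons. It carries no formal charge, and each nitrogen now bears three single bonds. The geometries come from B3LYP-D3(BJ)/def2-SVP; the barriers, electronic energies in the gas phase, count from the complex of the two partners. From the separated molecules this step's barrier at B3LYP-D3(BJ)/def2-SVP reads -1.6 kcal/mol: the minus sign means that the saddle point lies below them; they first bind to a complex 10.5 kcal/mol below them, and from that complex the barriers here are counted. The depth of the complex is no sharp number here: in a double-zeta basis close partners borrow each other's basis functions, and that lowers both the complex and the transition state by a few kcal/mol against the separated molecules. The barrier of this step: 8.9 kcal/mol at B3LYP-D3(BJ)/def2-SVP; 11.7 kcal/mol at ωB97M-V/def2-TZVP; the move, +2.8 kcal/mol. In its class, 304 steps computed alike, the same change comes to +3.1 kcal/mol in the median and to between +1.9 kcal/mol and +4.6 kcal/mol in eight of ten: this step lies inside that span. For a next step of this class computed alike: add the class's median to the barrier at B3LYP-D3(BJ)/def2-SVP and allow for 1.5 kcal/mol: in eight of ten or more of these steps the sum lay that near the barrier at ωB97M-V/def2-TZVP. For this step too the sum came within the allowance: 12.0 kcal/mol, 0.3 kcal/mol from its barrier at ωB97M-V/def2-TZVP; with nothing added the two barriers lie 2.8 kcal/mol apart; this step is itself among the 304 steps counted.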